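Which bonds have to be made and broken in `C[S@+:5]([CH2-:6])[CH2:9][CH2:2]c1ccccn1>>C[S:5][CH3:6].c1ccc([CH:2]=[CH2:9])nc1`? H2-C6 forms, H2-C2 breaks and C9-S5 breaks, and C2-C9 rises to a double bond. As drawn, from left to right, this step is an alpha',beta elimination of a free sulfonium ylide over five centres, the ylide carbon taking the beta hydrogen, giving an alkene and a sulfide. What does the drawing itself tell? S5 bears a formal positive charge, a methyl group, C6 and C9; C6 bears a formal negative charge; C2 bears H2, C9 and a six-membered pyridine ring. C6 and C2 are linked only through S5 and C9.

What has to be known before any height can be quoted? First, where the structures come from: the saddle point and the minima on both sides were optimised at B3LYP-D3(BJ)/def2-SVP in the gas phase, and every other level here is a single point on those geometries. What follows is electronic energy at B3LYP-D3(BJ)/def2-SVP in the gas phase wherever nothing else is named, with each barrier counted from the minimum at the reactant end of the path. How high is the barrier at that level? What does each of the five other levels do to it? And what becomes of the reaction energy?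

A sceptic asks for the shifts before trusting any single height. Start with the two levels whose names open as the geometry's own does. What does the first of them do? Set against B3LYP-D3(BJ)/def2-SVP, B3LYP/6-31G(d)//B3LYP-D3(BJ)/def2-SVP moves the barrier, counted from the minimum at the reactant end of the path, by 0.7 kcal/mol, which counts as about the same, both in electronic energy in the gas phase. And the second, with its other basis set? Set against B3LYP-D3(BJ)/def2-SVP, B3LYP-D3(BJ)/def2-TZVP//B3LYP-D3(BJ)/def2-SVP raises the barrier, counted from the minimum at the reactant end of the path, by 3.3 kcal/mol, both in electronic energy in the gas phase. Now the pair whose names differ from each other in the basis set alone. What does its first member do? Set against B3LYP-D3(BJ)/def2-SVP, ωB97X-D/def2-SVP//B3LYP-D3(BJ)/def2-SVP raises the barrier, counted from the minimum at the reactant end of the path, by 2.1 kcal/mol, both in electronic energy in the gas phase. And its second member? Set against B3LYP-D3(BJ)/def2-SVP, ωB97X-D/def2-TZVP//B3LYP-D3(BJ)/def2-SVP raises the barrier, counted from the minimum at the reactant end of the path, by 5.6 kcal/mol, both in electronic energy in the gas phase. One level remains, with a name of its own. What does it do? Set against B3LYP-D3(BJ)/def2-SVP, ωB97M-V/def2-TZVP//B3LYP-D3(BJ)/def2-SVP raises the barrier, counted from the minimum at the reactant end of the path, by 6.3 kcal/mol, both in electronic energy in the gas phase.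

Only now come the barriers themselves, in the same order. The starting figure is a 4.0 kcal/mol barrier in electronic energy above the minimum at the reactant end of the path at B3LYP-D3(BJ)/def2-SVP in the gas phase. The first single point yields a 4.7 kcal/mol barrier in electronic energy above the minimum at the reactant end of the path at B3LYP/6-31G(d)//B3LYP-D3(BJ)/def2-SVP in the gas phase. The second brings a 7.3 kcal/mol barrier in electronic energy above the minimum at the reactant end of the path at B3LYP-D3(BJ)/def2-TZVP//B3LYP-D3(BJ)/def2-SVP in the gas phase. From the pair comes a 6.1 kcal/mol barrier in electronic energy above the minimum at the reactant end of the path at ωB97X-D/def2-SVP//B3LYP-D3(BJ)/def2-SVP in the gas phase. Its other member brings a 9.6 kcal/mol barrier in electronic energy above the minimum at the reactant end of the path at ωB97X-D/def2-TZVP//B3LYP-D3(BJ)/def2-SVP in the gas phase. The remaining level yields a 10.3 kcal/mol barrier in electronic energy above the minimum at the reactant end of the path at ωB97M-V/def2-TZVP//B3LYP-D3(BJ)/def2-SVP in the gas phase.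

What separates the two ends of the path, with the former H2 now on C6 and S5 gone from C9? The calculation arrives at a reaction energy in electronic energy between the minima at the two ends of the path at B3LYP-D3(BJ)/def2-SVP in the gas phase that comes to -38.9 kcal/mol. Next stand a reaction energy in electronic energy between the minima at the two ends of the path at B3LYP/6-31G(d)//B3LYP-D3(BJ)/def2-SVP in the gas phase that comes to -44.1 kcal/mol and a reaction energy in electronic energy between the minima at the two ends of the path at B3LYP-D3(BJ)/def2-TZVP//B3LYP-D3(BJ)/def2-SVP in the gas phase that comes to -35.6 kcal/mol. The pair brings a reaction energy in electronic energy between the minima at the two ends of the path at ωB97X-D/def2-SVP//B3LYP-D3(BJ)/def2-SVP in the gas phase that comes to -38.6 kcal/mol and a reaction energy in electronic energy between the minima at the two ends of the path at ωB97X-D/def2-TZVP//B3LYP-D3(BJ)/def2-SVP in the gas phase that comes to -34.7 kcal/mol. The last entry is a reaction energy in electronic energy between the minima at the two ends of the path at ωB97M-V/def2-TZVP//B3LYP-D3(BJ)/def2-SVP in the gas phase that comes to -34.2 kcal/mol.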